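Which bonds have to be made and which broken, atom by atom, in `CC(=O)c1co[c:2]([N:1]=[N+:6]=[N-:3])[n:4]1>>CC(=O)c1co[c:2]2[n:1][n:6][n:3][n:4]12`?

The step drawn here, read from left to right, is an azide-tetrazole ring closure.

One bond has to be made: N4-N3, between the ring nitrogen N4 and the terminal nitrogen N3 of the azide group. No bond between the labelled atoms has to be broken. On the left stands `CC(=O)c1co[c:2]([N:1]=[N+:6]=[N-:3])[n:4]1`, an oxazole, which is a five-membered ring of one oxygen, one nitrogen and three carbons. It carries an acetyl group and an azide group. The azide group is the open chain N1, N6, N3, joined to the ring at C2 through N1 and drawn with a positive charge on N6 and a negative charge on N3. The acetyl group stands on the ring carbon bonded to N4. On the right stands `CC(=O)c1co[c:2]2[n:1][n:6][n:3][n:4]12`, where the chain is part of a second ring. That ring has five members, four nitrogens and one carbon, and it shares one carbon and one nitrogen with the oxazole. The product is drawn with no formal charges. With the ring bonds written as alternating single and double bonds, C2-N4 and N1-N6 drop to single bonds and C2-N1 rises to a double bond.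

Throughout this class one molecule becomes another; the geometries, the harmonic frequencies and the energies all come from one level, B3LYP-D3(BJ)/def2-SVP in the gas phase; each reaction energy is the difference between the reactant and the product, each at its lowest located minimum: what the product side has, less what the reactant side has. In electronic energy the reaction energy is 16.4 kcal/mol, with zero-point energy 17.1 kcal/mol: this step's correction comes to +0.7 kcal/mol. The correction is a change in zero-point energy, the energy that every vibration keeps even at absolute zero: no molecule is gained or lost here, so the correction reflects stiffer or softer vibrations, not more or fewer of them. Whatever the class, over 14,077 computed steps in which one molecule becomes another, the largest with 26 non-hydrogen atoms, the median correction is 0.0 kcal/mol, four in five from -0.9 kcal/mol to +1.8 kcal/mol; a step of an unknown class can go by its electronic reaction energy alone, give or take 1.8 kcal/mol. +1.0 kcal/mol is the median correction of 401 counted steps of this one class; four in five of them lie from +0.9 kcal/mol to +1.7 kcal/mol; this step's own correction lies under that range. On a further step of the class the estimate of the reaction energy with zero-point energy is its electronic reaction energy plus 1.0 kcal/mol, give or take 0.7 kcal/mol (how far that range reaches from its median); the two margins come from how far the corrections scatter; the error of the level itself is in neither. On this step the coarser rule adds nothing: 16.4 kcal/mol against 17.1 kcal/mol computed, 0.7 kcal/mol apart, inside the coarser rule's margin of 1.8 kcal/mol. With the class known, 16.4 kcal/mol plus 1.0 kcal/mol comes to 17.4 kcal/mol, which leaves 0.3 kcal/mol to the computed 17.1 kcal/mol, inside the class's margin of 0.7 kcal/mol; here the class's rule comes nearer; a step beyond the end of the class's range that lies nearer the median can still lie inside the class's margin, which is that range's longer side.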